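The forecaster could see the structures, the bonds that change, the level and the medium, and it could see no number of the calculation. The reaction in front of it was this: `c1(ccccc1C(=O)N[c:6]1[cH:7][n:9]ccc1)OCc1cccc(Cl)c1.[CH3:1]>>O=C(N[C:6]1C=CC=[N:9][C@H:7]1[CH3:1])c1ccccc1OCc1cc(Cl)ccc1`. The substrate is `c1cc(c(OCc2cccc(c2)Cl)cc1)C(Nc1cnccc1)=O` and its partner is the methyl radical, `[CH3]`. What happens here is an attack of a small carbon radical at a ring carbon of a six-membered aromatic ring.

Reading the drawing, C7 carries one hydrogen and sits in the six-membered ring between N9 and C6, and C6 carries the amide nitrogen. One bond forms, C7-C1, and nothing is lost outright. C7 has four neighbours in the product. C6-C7 and N9-C7, ring bonds in the reactant, each becomes a single bond in the product.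

The forecaster reasoned that the new bond would break up the aromatic ring and limit the driving force. It expected an exothermic step with a clearly positive barrier and an early transition state. The forecaster reasoned from the addition of a methyl radical to a plain aromatic ring. It thought the ring nitrogen next to C7 would make this carbon the better acceptor and take up spin in the adduct. It expected the amide nitrogen on C6 to help slightly at the saddle point. The forecaster assumed the carbonyl would keep that help small. It judged that the hydrogen on C7 would put nothing in the radical's way. It concluded that the barrier should lie a little below that of the plain ring. The forecaster reasoned that an early transition state would leave the forming bond far longer than a finished single bond.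

Now to the calculation: energies are gas-phase electronic energy, counted from the isolated molecules. Structures and energies come from the neural network potential OrbMol v2.

The step as a whole comes with a -21.4 kcal/mol reaction energy, between the isolated, relaxed molecules of the two sides. The climb comes out as a 5.4 kcal/mol barrier. The blind forecast of 7.5 kcal/mol for the barrier turned out 2.1 kcal/mol too high. A single initial conformer underlies the barrier.

The geometry is the next question, beginning with the ring bonds at C7. On the carbon side of the ring the calculation returns C6-C7 of length 1.40 Å at the reactant end, C6-C7 measuring 1.42 Å at the transition state and C6-C7 measuring 1.50 Å at the path's end. On the nitrogen side the optimised structures have an N9-C7 separation of 1.33 Å at the start of the path, N9-C7 measuring 1.36 Å in the transition state and N9-C7 measuring 1.46 Å in the path's last minimum. That leaves the new bond to the methyl carbon, which shows C7-C1 at 1.54 Å at the path's product end and C7-C1 measuring 2.18 Å at the saddle point. The guess of 2.30 Å for C7-C1 proved 0.12 Å too long. The potential aims to copy ωB97M-V/def2-TZVPD. The energy of the separated reactants was raised by four tenths of a kcal/mol, a correction fitted to DFT on steps of this kind.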